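Let us put the step on the board and read it slowly: `C[SiH2:5][CH2:2][C@@H:4](c1cccc(F)c1)[F:6]>>C[SiH2:5][F:6].Fc1cccc([CH:4]=[CH2:2])c1`. On the left, Si5 carries a methyl group and two hydrogens and is bonded to the methylene carbon C2. Next door, C4 carries F6, one hydrogen and a benzene ring with a fluorine of its own, meta to the point of attachment. The silicon and the fluorine F6 therefore stand on neighbouring carbons, C2 and C4. On the right we find two separate molecules: `C[SiH2:5][F:6]`, where Si5 now holds F6, and `[CH2:2]=[CH:4]c1cccc(F)c1`, where C2 and C4 are joined by a double bond. The bookkeeping is plain. Si5-F6 forms. Si5-C2 breaks, C4-F6 breaks, and C2-C4 rises to a double bond. The step drawn here, read from left to right, is a four-centre beta-elimination of a 2-substituted ethylsilane.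

Now we want numbers for this one saddle point. How high does it stand above the reactant? And how far does that number differ from level to level while the structures stay as they are? The saddle point and the minima on both sides were optimised at B3LYP-D3(BJ)/def2-SVP, and every other level here is a single point on those geometries. The setting, unless another is named: electronic energy, B3LYP-D3(BJ)/def2-SVP, the gas phase, with a barrier measured from the reactant at its lowest located minimum.

We take the shifts first, each against the geometry's own level, and we go through the names in turn. Set against B3LYP-D3(BJ)/def2-SVP, B3LYP/6-31G(d)//B3LYP-D3(BJ)/def2-SVP lowers the barrier, counted from the reactant at its lowest located minimum, by 3.2 kcal/mol; both barriers are in electronic energy in the gas phase. Now we write the dispersion term into the name and stay with that basis set. Set against B3LYP-D3(BJ)/def2-SVP, B3LYP-D3(BJ)/6-31G(d)//B3LYP-D3(BJ)/def2-SVP lowers the barrier, counted from the reactant at its lowest located minimum, by 1.4 kcal/mol; both barriers are in electronic energy in the gas phase. Then we leave this family for another functional and another basis set. Set against B3LYP-D3(BJ)/def2-SVP, M06-2X/def2-TZVP//B3LYP-D3(BJ)/def2-SVP raises the barrier, counted from the reactant at its lowest located minimum, by 2.4 kcal/mol; both barriers are in electronic energy in the gas phase. The last name on the board is a separate functional with its own basis set. Set against B3LYP-D3(BJ)/def2-SVP, ωB97X-D/6-311+G(d,p)//B3LYP-D3(BJ)/def2-SVP raises the barrier, counted from the reactant at its lowest located minimum, by 2.6 kcal/mol; both barriers are in electronic energy in the gas phase.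

What are the barriers themselves? We begin where the geometry was found, and the calculation arrives at a barrier that comes to 32.9 kcal/mol above the reactant at its lowest located minimum, in electronic energy at B3LYP-D3(BJ)/def2-SVP in the gas phase. Taking the names in the same order, the first single point gives a barrier that comes to 29.7 kcal/mol above the reactant at its lowest located minimum, in electronic energy at B3LYP/6-31G(d)//B3LYP-D3(BJ)/def2-SVP in the gas phase. The second has a barrier that comes to 31.5 kcal/mol above the reactant at its lowest located minimum, in electronic energy at B3LYP-D3(BJ)/6-31G(d)//B3LYP-D3(BJ)/def2-SVP in the gas phase. For the third we write down a barrier that comes to 35.3 kcal/mol above the reactant at its lowest located minimum, in electronic energy at M06-2X/def2-TZVP//B3LYP-D3(BJ)/def2-SVP in the gas phase. The fourth ends the list with a barrier that comes to 35.5 kcal/mol above the reactant at its lowest located minimum, in electronic energy at ωB97X-D/6-311+G(d,p)//B3LYP-D3(BJ)/def2-SVP in the gas phase.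

Now the two ends of the step, with the silicon fluoride and the styrene apart from each other. Where the geometry was found, the calculation arrives at a reaction energy that comes to -11.4 kcal/mol between the separate, relaxed molecules of the two sides, in electronic energy at B3LYP-D3(BJ)/def2-SVP in the gas phase. The first single point gives a reaction energy that comes to -20.8 kcal/mol between the separate, relaxed molecules of the two sides, in electronic energy at B3LYP/6-31G(d)//B3LYP-D3(BJ)/def2-SVP in the gas phase. The second has a reaction energy that comes to -13.0 kcal/mol between the separate, relaxed molecules of the two sides, in electronic energy at B3LYP-D3(BJ)/6-31G(d)//B3LYP-D3(BJ)/def2-SVP in the gas phase. For the third we write down a reaction energy that comes to -18.0 kcal/mol between the separate, relaxed molecules of the two sides, in electronic energy at M06-2X/def2-TZVP//B3LYP-D3(BJ)/def2-SVP in the gas phase. The fourth closes the board with a reaction energy that comes to -10.4 kcal/mol between the separate, relaxed molecules of the two sides, in electronic energy at ωB97X-D/6-311+G(d,p)//B3LYP-D3(BJ)/def2-SVP in the gas phase.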